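Notes on this step. The forecaster could see the structures, the bonds that change and what was asked; it could see no energy and no length at the transition state. The step as drawn: `c1(O)c([CH:5]=[O:3])c(c(c(c1O)C)C)COCc1ccccc1.[OH:2]C(=O)[C@H]1[N:8]([C:7]2=[CH:4]CCCC2)CCC1>>[C@@H:4]1([C@@H:5]([OH:3])c2c(O)c(O)c(c(c2COCc2ccccc2)C)C)/[C:7](CCCC1)=[N+:8]1\[C@H](C(=O)[O-:2])CCC1`.

In kind, the step is an addition of a proline enamine to an aldehyde.

Reading the drawing: C5 is the aldehyde carbon, double-bonded to O3. C4 and C7 are the double bond in the six-membered ring, and N8 on C7 is the proline nitrogen. H2 sits on O2 of the acid group. Between the two sides, C5-C4 forms, O3-H2 forms and H2-O2 breaks. C7-C4 and C5-O3 drop to single bonds, and N8-C7 becomes a double bond. On the right, N8 carries a positive formal charge and O2 a negative one.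

The forecaster judged the aldehyde a poor electrophile because of the two hydroxyl and two methyl groups on its ring. The ortho hydroxyl group should donate strongly into the carbonyl, and the conjugation of aryl group and carbonyl should be lost on addition. Both points should raise the barrier above that of a simple aliphatic aldehyde. The forecaster assumed a small entropy penalty for the tightening of partners already held together. The forecaster argued that the product should be poorly stabilised in the gas phase, which should mean a fairly late transition state. The forecaster inferred a figure for the barrier from these points.

The forecaster reasoned that a fairly late addition would give a forming C5-C4 bond typical of enamine additions to carbonyls. The forecaster reasoned that the alkoxide could not exist in the gas phase without the proton. It expected one concerted event for the proton shift and the forming C5-C4 bond. The forecaster pictured the proton as roughly shared and past the midpoint, with H2-O2 clearly stretched.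

Now the calculation.

The neural network potential OrbMol v2 yielded both geometries and energies. The scale is gas-phase free energy (298 K and 1 atm, Grimme's treatment of low modes), from the two partners' complex.

The step comes out with a barrier of 15.3 kcal/mol. The blind forecast of 15.0 kcal/mol for the barrier lay 0.3 kcal/mol too low. For the product side, the calculation shows a reaction energy that comes to 5.3 kcal/mol between the path's two minima. One conformer and arrangement of the partners was followed, and a lower one may exist.

Next, the carbon-carbon contact. The product has C5-C4 measuring 1.59 Å at the product end of the path, and the saddle point shows C5-C4 of length 2.00 Å at the transition state. The guess of 1.98 Å for C5-C4 lay 0.02 Å too short.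

Wiberg bond orders come from GFN2-xTB. The new bond comes with a C5-C4 bond order of 0.43 at the transition state. The neighbouring bonds show a C7-C4 bond order of 1.30, an N8-C7 bond order of 1.40 and a C5-O3 bond order of 1.32.

That leaves the proton. Its two bonds show an H2-O2 bond order of 0.63 and an O3-H2 bond order of 0.20. The reactant has H2-O2 measuring 0.98 Å at the start of the path, and the product has O3-H2 of length 1.01 Å at the path's end. At the transition state, H2-O2 at the saddle, 1.05 Å, is shorter than O3-H2, 1.41 Å. The blind guess of 1.25 Å for H2-O2 at the saddle lay 0.20 Å too long. The potential approximates ωB97M-V with def2-TZVPD. The energy of the saddle point was lowered by three tenths of a kcal/mol, a correction fitted to DFT on similar steps. A hydrogen bond that is not drawn joins a hydroxyl hydrogen of the substrate to O3 at all three points.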